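The question is which molecules stand on each side of `COC[C:9](C)(C)[C:8](=O)[N:5]=[N+:2]=[N-:3]>>COC[C:9](C)(C)[N:5]=[C:8]=O.[N:2]#[N:3]`, which bonds between labelled atoms are new on the product side, and which are gone. On the reactant side, `COC[C:9](C)(C)[C:8](=O)[N:5]=[N+:2]=[N-:3]` is an acyl azide: C9 is a quaternary carbon bearing two methyl groups, a methoxymethyl group and the carbonyl carbon C8, and the azide chain of N5, N2 and N3 is joined to C8 through N5. As drawn, from left to right, this step is a Curtius rearrangement. The product side holds two molecules. `COC[C:9](C)(C)[N:5]=[C:8]=O` is an isocyanate with N5 on the quaternary carbon C9, and `[N:2]#[N:3]` is dinitrogen, made up of N2 and N3. The reactant carries formal charges, positive on N2 and negative on N3, and neither product carries any. One bond is new: C9-N5 forms. Two bonds are gone. C9-C8 breaks, which leaves C8 with no carbon neighbour, and N5-N2 breaks, which separates N2 and N3 from N5. C8-N5, drawn single on the reactant side, rises to a double bond. N2-N3 is drawn double in the azide chain and triple in dinitrogen.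

The geometries, the harmonic frequencies and the energies all come from one level, B3LYP-D3(BJ)/def2-SVP in the gas phase; throughout this class one molecule becomes two; a reaction energy here is the product side's energy less the reactant side's, taken between the separate, relaxed molecules of the two sides; 298.15 K, every species an ideal gas at 1 atm. This step's reaction energy is -46.7 kcal/mol in electronic energy and -59.2 kcal/mol in free energy: a correction of -12.5 kcal/mol. By itself the entropy term is -10.9 kcal/mol: each of the two products has translation and rotation of its own, where the one reactant had a single share; the rest of the correction, -1.6 kcal/mol, is zero-point energy and thermal enthalpy. Across all classes, over 8,144 computed steps in which one molecule becomes two (none larger than 24 non-hydrogen atoms), the median correction is -15.1 kcal/mol, four in five from -17.1 kcal/mol to -13.3 kcal/mol; without a class to go by, the estimate is the electronic reaction energy less 15.1 kcal/mol, give or take 2.0 kcal/mol. That margin comes from the steps counted, most of which lose a small molecule, and does not hold for every class: many steps that split a molecule take off about 18 kcal/mol. The 224 steps counted for this class have their median correction at -12.7 kcal/mol, and four in five of the corrections lie between -13.3 kcal/mol and -12.0 kcal/mol; this step's own correction lies inside that range. To estimate the reaction energy in free energy of a further step of this class, take 12.7 kcal/mol off its electronic reaction energy and allow 0.7 kcal/mol, that range's farthest reach from its median; such a margin covers the correction alone and says nothing of how accurate either reaction energy is. Here the rule by the count of molecules yields -61.8 kcal/mol and the calculation -59.2 kcal/mol: a gap of 2.6 kcal/mol, outside that rule's margin of 2.0 kcal/mol. The class's rule, worked likewise: -46.7 kcal/mol less 12.7 kcal/mol gives -59.4 kcal/mol, 0.2 kcal/mol from the computed -59.2 kcal/mol, inside the class's margin of 0.7 kcal/mol; on this step the class's rule is the closer of the two. This step's electronic reaction energy is better taken from ωB97M-V/def2-TZVP, which on the same geometries gives -56.1 kcal/mol.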